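A: Which groups sit next to the metal here?

B: Here is the step: `[Rh+2:3]<-1<-2<-3<-4(<-[cH]5[cH]4[cH]3[cH]1[cH-]25)(<-[n:1]1c(C)cc(COc2cccc(c2)S(=O)(=O)C)nc1-c1[cH:4]cccn1)[O:6]C(C)=[O:5]>>[Rh+2:3]<-1<-2<-3<-4<-5([c:4]6cccnc6-c6nc(cc(C)[n:1]65)COc5cc(ccc5)S(C)(=O)=O)(<-[O:6]=C(C)[OH:5])<-[cH-]5[cH]1[cH]4[cH]2[cH]53` At the start Rh3 carries cyclopentadienyl and acetate. The acetate sits on the metal through O6, and N1 of the pyrimidine ring sits on Rh3 as well. Away from the metal, that ring carries a methyl group and a side chain with an ether link to an aryl methyl sulfone.

A: How does the drawing mark those holds?

B: Arrows mark ligand atoms that lend electrons to the metal, and arrows from neighbouring carbons stand for one side-on hold.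

A: Where does the pyridine ring stand?

B: It hangs on the pyrimidine ring next to N1, and its C4 carries H4. At the start C4 touches Rh3, although the drawing gives no bond.

A: What kind of step is this?

B: What happens here is a carbon-hydrogen cleavage at rhodium in which a bound carboxylate takes the hydrogen. In the drawing Rh3-C4 and H4-O5 form while C4-H4 breaks. The end drawing holds N1 and C4 in a chelate ring on Rh3, with acetic acid on the metal through O6. This is one step of the cycle, from a complex taken as formed. The start is the form with one arm of the carboxylate free, and the cost of reaching it from the chelate is left out.

A: Where do the numbers come from?

B: A neural network potential named OrbMol v2 gave both geometries and energies. The complex is a singly charged cation, treated without a counterion.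

A: Give the forecast first. It had the structures, the kind of step and a remark on the starting form, and no number.

B: The forecaster took the metal for a fairly electrophilic cationic half-sandwich, with N1 anchoring the substrate and O5 pointing towards H4. It reasoned that opening a site and bringing in the carbon-hydrogen bond were already paid for, and it therefore looked for a modest barrier. It judged that the electron-poor pyridine ring, with its free nitrogen, made H4 more acidic, that the same ring was a weak donor with little to give up, and that bringing the rings towards a common plane added a small cost. For the product it weighed a strong metal-aryl bond and a chelate against the loss of the anionic acetate, which became neutral acetic acid held through its carbonyl oxygen. It thought that, in the gas phase, where the cation held the anion tightly, these effects nearly cancelled and left a slight lean downhill. It pictured a saddle point fairly late in metal-carbon bonding, with the proton shared but still closer to carbon.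

A: Now the calculation.

B: OrbMol v2 imitates ωB97M-V/def2-TZVPD; a small network trained at this level on similar steps corrected its electronic energies. Zero-point energy is not part of the electronic energies, while a hydrogen moves in this step. Barriers start from the first minimum, as gas-phase electronic energy. The step takes a climb of 5.7 kcal/mol to the saddle point. A single initial conformer stands behind the barrier. On the barrier the forecaster named 9.0 kcal/mol, which is 3.3 kcal/mol too high.

A: And the far side of the saddle point?

B: Counted from the start, the final form is 13.4 kcal/mol lower. That leaves 19.1 kcal/mol for the reverse step. On end minus start the forecaster gave -4.0 kcal/mol, which is 9.4 kcal/mol too high.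

A: How do the bonds in play read?

B: Rh3-C4 measures 2.21 Å in the transition structure, against 2.52 Å in the first minimum and 2.03 Å in the second minimum. On Rh3-C4 at the saddle point the forecaster said 2.17 Å, which is 0.04 Å too short. C4-H4 moves from 1.09 Å in the first minimum to 1.28 Å in the transition state. The guess for C4-H4 at the saddle, 1.34 Å, lay 0.06 Å too long. At the transition state H4-O5 is 1.39 Å, in the second minimum 0.98 Å. At the saddle point the angle C4-H4-O5 comes to 165°.

A: And the rest of the metal's surroundings?

B: Rh3-O6 reads 2.08 Å at the transition state, against 2.03 Å in the first minimum and 2.15 Å in the second minimum. At the transition state the angle N1-Rh3-C4 is 78°, in the second minimum 79°. At the transition state the angle O6-Rh3-C4 comes to 101°.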